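A: The forecaster had the drawn structures, the list of bonds that change, the level and the medium, and what was asked. It had no number from any calculation. The step as drawn is `FC(F)(F)[C:8](=[CH2:4])/[C:2](c1ccccc1)=[CH:1]\[CH3:9]>>FC(F)(F)/[C:8]([CH3:4])=[C:2](\c1ccccc1)[CH:1]=[CH2:9]`

B: What can anyone read off that drawing?

A: C4 is a methylene end, double-bonded to C8. C8 bears the trifluoromethyl group and is joined to C2. C2 bears the phenyl group and is double-bonded to C1. C1 is joined to C9, a methyl group that carries H9.

B: And which bonds change?

A: The H9-C9 bond breaks and the H9-C4 bond forms. C9-C1 rises to a double bond, and so does C2-C8. C1-C2 drops to a single bond, and so does C8-C4.

B: What do we call it?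

A: The step drawn here, read from left to right, is a [1,5]-sigmatropic hydrogen shift.

B: Then take the height of the barrier. How did the forecaster get there from the two substituents?

A: The forecaster reasoned that the phenyl group on C2 would hardly disturb the barrier. It reasoned that the effects of the trifluoromethyl group on C8 would roughly cancel. It expected a barrier close to that of an unsubstituted pentadiene.

B: And the look of the transition state?

A: The forecaster reasoned that the two sides would be dienes of comparable stability, and that the step would be close to thermoneutral. It expected H9 roughly midway between C9 and C4. It expected both partial bonds to be stretched to nearly the same length. The forecaster thought the bond to C4 would be a shade shorter than the bond to C9. It concluded that the transition state would be central.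

B: Now the calculation. How do the two sides compare in energy?

A: The level is M06-2X/def2-TZVP//B3LYP-D3(BJ)/def2-SVP in the gas phase and the energies are given in electronic energy, unless something else is named; a barrier is counted from the reactant at its lowest located minimum. Between the two sides the calculation places a 1.1 kcal/mol reaction energy in electronic energy between the separate, relaxed molecules of the two sides at M06-2X/def2-TZVP//B3LYP-D3(BJ)/def2-SVP in the gas phase.

B: How high is the barrier?

A: Keeping the structures of the saddle point and of the minima on both sides as B3LYP-D3(BJ)/def2-SVP gave them, the barrier in electronic energy above the reactant at its lowest located minimum in the gas phase is 35.5 kcal/mol at B3LYP-D3(BJ)/def2-SVP, 37.1 kcal/mol at B3LYP-D3(BJ)/def2-TZVP, 39.0 kcal/mol at M06-2X/6-31G(d), 38.2 kcal/mol at ωB97X-D/def2-SVP and 39.4 kcal/mol at M06-2X/def2-TZVP. The blind forecast of 35.0 kcal/mol for the barrier in electronic energy above the reactant at its lowest located minimum at M06-2X/def2-TZVP//B3LYP-D3(BJ)/def2-SVP in the gas phase was 4.4 kcal/mol too low.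

B: Does a continuum medium shift it?

A: Going from the gas phase to the SMD (solvation model based on density) continuum model of acetonitrile at B3LYP-D3(BJ)/def2-SVP, in electronic energy, moves the barrier, counted from the reactant at its lowest located minimum, by 0.7 kcal/mol, which counts as about the same. For the other medium, going from the gas phase to the SMD (solvation model based on density) continuum model of toluene at B3LYP-D3(BJ)/def2-SVP, in electronic energy, moves the barrier, counted from the reactant at its lowest located minimum, by 0.4 kcal/mol, which counts as about the same.

B: Is the saddle point a clean one?

A: The optimised structure has a single imaginary frequency of 1582i cm-1, and the path has a single stage.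

B: Where does H9 stand in it?

A: The path opens with H9-C9 at 1.10 Å at the reactant end of the path, and the saddle point has H9-C9 at 1.44 Å at the transition state. The forecast of 1.44 Å for H9-C9 was exactly right, which counts as a hit. On the other side, the path closes with H9-C4 at 1.10 Å at the product end of the path, and the saddle point has H9-C4 at 1.40 Å at the transition state. The forecast of 1.42 Å for H9-C4 was 0.02 Å too long, which counts as a hit.

B: What about the charges on the three atoms?

A: Charges are IAO charges and bond orders are Wiberg bond orders in the IAO basis, at B3LYP-D3(BJ)/def2-SVP. The migrating atom shows a charge of 0.14 e on H9 at the reactant end of the path beside a charge of 0.15 e on H9 at the transition state. The atom it leaves shows a charge of -0.39 e on C9 at the reactant end of the path beside a charge of -0.33 e on C9 at the transition state. The atom it reaches shows a charge of -0.26 e on C4 at the reactant end of the path beside a charge of -0.34 e on C4 at the transition state.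

B: How far have the bonds come at the saddle point?

A: Around the migrating atom the structure has a bond order of 0.48 for H9-C4 and a bond order of 0.45 for H9-C9. The carbon chain carries a bond order of 1.39 for C9-C1 and a bond order of 1.37 for C2-C8. Beside them stand a bond order of 1.43 for C1-C2 and a bond order of 1.36 for C8-C4. H9-C4 has covered 50% of the way to its product bond order, and H9-C9 has covered 53% of the way to its product bond order. The two forming and breaking bonds have made 52% of their change in bond order on average. The blind forecast that the transition state would be central holds: the transition state is central.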